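Bonds in play, labels as in `Clc1ccc([C:5]#[N+:6][S-:4])cc1.c1cc([C:7]#[CH:9])co1>>Clc1ccc(-[c:5]2[n:6][s:4][cH:9][c:7]2-c2ccoc2)cc1`: C5-C7 and S4-C9 have to be made; C5-N6 and C7-C9 are triple bonds as drawn on the left and ring bonds on the right, and neither of them breaks.

The step drawn here, read from left to right, is a 1,3-dipolar cycloaddition of a nitrile sulfide to an alkyne.

The first molecule on the left is the nitrile sulfide. C5 is its carbon, triply bonded to N6 and carrying a para-chlorophenyl ring. N6 carries the formal plus charge and is bonded to S4, the terminal atom, which carries the formal minus charge. That makes a chain of three atoms, C5, N6 and S4, and its two ends, C5 and S4, are the atoms that take up new bonds. N6 takes up none.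

The partner is a terminal alkyne. C7 is its internal carbon, carrying a furan ring through that ring's beta carbon. C9 is the terminal carbon and bears the one hydrogen of the alkyne. Neither alkyne carbon has any other substituent.

The pairing as drawn: C5 with C7, the carbon bearing the furan, and S4 with C9, the carbon bearing the hydrogen. The other pairing, C5 with C9 and S4 with C7, belongs to a different product and stands outside this step. The chlorine and the furan oxygen take no part in any bond change.

The product is an isothiazole: a new five-membered ring of C5, N6, S4, C9 and C7, with no formal charges as drawn, the para-chlorophenyl ring on C5, the furan ring on C7 and the hydrogen on C9.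

Barriers from the separated molecules, in electronic energy, in the gas phase, on geometries optimised at B3LYP-D3(BJ)/def2-SVP.

This step's barrier is 19.6 kcal/mol at B3LYP/def2-SVP and 6.8 kcal/mol at B3LYP-D3(BJ)/def2-SVP: it moves by -12.8 kcal/mol.

Its class, 298 steps computed alike, has a median of -8.1 kcal/mol for that change, with eight of ten from -10.0 kcal/mol to -6.1 kcal/mol: this step lies under the lower end of that span.

What to allow for on a next step of this class computed alike: 2.0 kcal/mol around the barrier at B3LYP/def2-SVP with the class's median added, as in eight of ten or more of these steps.

Tried on this step: 11.5 kcal/mol expected, 6.8 kcal/mol found at B3LYP-D3(BJ)/def2-SVP: off by 4.7 kcal/mol, outside the allowance.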